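Notes to self on the fragmentation `C[C:9](C)([C:8](=O)O)[CH2:5][OH:6]>>C[C:9](C)=[CH2:5].O=[C:8](O)[OH:6]`. Start with what the drawing shows. In `C[C:9](C)([C:8](=O)O)[CH2:5][OH:6]` the carbon C9 is quaternary: it carries two methyl groups, the carboxyl carbon C8 and the methylene carbon C5. C5 in turn carries the hydroxyl oxygen O6. So O6 and C8 are both one atom away from the C9-C5 bond, on opposite ends of it.

Now the bookkeeping. The products are the alkene `[CH2:5]=[C:9](C)C` and `O=[C:8](O)[OH:6]`. To get there, C9-C8 breaks and C5-O6 breaks, while C8-O6 forms as a new bond. C9-C5 rises to a double bond. The hydroxyl group moves as a whole from C5 to C8, keeping its hydrogen. At the saddle point the reacting atoms C9, C5, O6 and C8 make up a ring of four atoms.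

The saddle point and the minima on both sides of it were optimised at B3LYP-D3(BJ)/def2-SVP; every other level here is a single point on those geometries.

Questions I want answered. How high is the barrier at the geometry's own level? What do the other three levels give for it? What is the reaction energy at each level? And how big is each shift against the geometry's own level?

Convention before any number: energies are given in electronic energy at B3LYP-D3(BJ)/def2-SVP in the gas phase, unless something else is named, and a barrier is counted from the minimum at the reactant end of the path.

Barriers, all four levels in a row: on the geometries optimised at B3LYP-D3(BJ)/def2-SVP, the saddle point's and those of the minima on both sides, the barrier in electronic energy above the minimum at the reactant end of the path in the gas phase comes to 70.9 kcal/mol at B3LYP-D3(BJ)/def2-SVP, 70.7 kcal/mol at B3LYP/def2-SVP, 74.8 kcal/mol at M06-2X/def2-TZVP and 72.4 kcal/mol at ωB97M-V/def2-TZVP.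

Reaction energies next, in the same order of levels. The geometry's own level yields a reaction energy in electronic energy between the minima at the two ends of the path at B3LYP-D3(BJ)/def2-SVP in the gas phase that comes to 6.8 kcal/mol. With the dispersion term left off, the calculation finds a reaction energy in electronic energy between the minima at the two ends of the path at B3LYP/def2-SVP//B3LYP-D3(BJ)/def2-SVP in the gas phase that comes to 5.3 kcal/mol. The third level has a reaction energy in electronic energy between the minima at the two ends of the path at M06-2X/def2-TZVP//B3LYP-D3(BJ)/def2-SVP in the gas phase that comes to 6.8 kcal/mol. The fourth comes with a reaction energy in electronic energy between the minima at the two ends of the path at ωB97M-V/def2-TZVP//B3LYP-D3(BJ)/def2-SVP in the gas phase that comes to 7.1 kcal/mol.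

Finally the shifts of the barrier, each taken against the level of the geometries. Going from B3LYP-D3(BJ)/def2-SVP to B3LYP/def2-SVP//B3LYP-D3(BJ)/def2-SVP, in electronic energy in the gas phase, moves the barrier, counted from the minimum at the reactant end of the path, by 0.2 kcal/mol, which counts as about the same. Going from B3LYP-D3(BJ)/def2-SVP to M06-2X/def2-TZVP//B3LYP-D3(BJ)/def2-SVP, in electronic energy in the gas phase, raises the barrier, counted from the minimum at the reactant end of the path, by 3.9 kcal/mol. Going from B3LYP-D3(BJ)/def2-SVP to ωB97M-V/def2-TZVP//B3LYP-D3(BJ)/def2-SVP, in electronic energy in the gas phase, raises the barrier, counted from the minimum at the reactant end of the path, by 1.5 kcal/mol.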